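The question is how high the barrier is for each orientation of the two molecules in the addition of `COCN=[N+]=[N-]` to `C=C(C)C(C)C`, and in what the two transition states differ.

The azide `COC[N:7]=[N+:6]=[N-:4]` carries a methoxymethyl group on N7; N6 is its middle nitrogen and N4 its bare terminal nitrogen. The alkene `CC(C)[C:1](C)=[CH2:2]` has a methyl and an isopropyl group on C1, and C2 is a bare methylene end. Each end of the azide can bond to each end of the alkene, so a fork opens here.

The substituted carbon at substituted nitrogen path is drawn as `COC[N:7]=[N+:6]=[N-:4].CC(C)[C:1](C)=[CH2:2]>>COC[N:7]1[N:6]=[N:4][CH2:2][C@:1]1(C)C(C)C`: N7-C1 and N4-C2 form, and the product is `COCN1N=NC[C@]1(C)C(C)C`. The substituted carbon at terminal nitrogen path is drawn as `COC[N:7]=[N+:6]=[N-:4].CC(C)[C:1](C)=[CH2:2]>>COC[N:7]1[N:6]=[N:4][C@@:1](C)(C(C)C)[CH2:2]1`: N7-C2 and N4-C1 form, and the product is `COC[N:7]1[CH2:2][C@:1](C)(C(C)C)[N:4]=[N:6]1`. Both products hold a five-membered ring of three nitrogens and two carbons, and in both C1-C2 drops to a single bond, as does N6-N7. The two paths differ in which end of the azide meets which alkene carbon.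

The forecaster reasoned that the filled orbital of the alkene would have its larger lobe on C2 and that the empty orbital of the azide would be largest on N4. The forecaster argued that this match would pair N4 with C2 and N7 with C1. The forecaster thought that the approach of C1 and its isopropyl group to N7 and its chain would work against that pairing. The forecaster judged that this penalty would be moderate and that the electronic bias would be modest as well. The forecaster expected that the substituted carbon at substituted nitrogen path would have the lower barrier, and it judged that the two effects would partly cancel in the gap.

For the energies, unless something else is named, barriers are counted from the separated molecules and given in electronic energy, in the gas phase, at ωB97M-V/def2-TZVP//B3LYP-D3(BJ)/def2-SVP. The blind forecast that the substituted carbon at substituted nitrogen path would have the lower barrier holds: the barrier in electronic energy above the separated molecules at ωB97M-V/def2-TZVP//B3LYP-D3(BJ)/def2-SVP in the gas phase on the substituted carbon at terminal nitrogen path, 20.8 kcal/mol, is higher than that on the substituted carbon at substituted nitrogen path, 19.5 kcal/mol. The size of the gap: the blind forecast of 1.5 kcal/mol for the gap by which the substituted carbon at substituted nitrogen path would lie below the other, both barriers taken in electronic energy above the separated molecules at ωB97M-V/def2-TZVP//B3LYP-D3(BJ)/def2-SVP in the gas phase, came out 0.2 kcal/mol too large, which counts as a hit.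

Next come the two transition states, each with a ring of five reacting atoms. For the bond distances, N4-C2 at the transition state of the substituted carbon at substituted nitrogen path, 2.13 Å, is shorter than N7-C1, 2.23 Å. On the other path, N7-C2 at the transition state of the substituted carbon at terminal nitrogen path, 2.16 Å, and N4-C1, 2.15 Å, are about the same.

Now the comparison of the two barriers: the barrier in electronic energy above the separated molecules at ωB97M-V/def2-TZVP//B3LYP-D3(BJ)/def2-SVP in the gas phase of the substituted carbon at terminal nitrogen path lies 1.3 kcal/mol above that of the substituted carbon at substituted nitrogen path. The substituted carbon at substituted nitrogen path is favoured over the substituted carbon at terminal nitrogen path, of the paths computed.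

How far have the forming bonds come at the two saddle points? As a measure, bond orders are Wiberg bond orders in the IAO basis, at B3LYP-D3(BJ)/def2-SVP. The mean share of their change in bond order that the two forming bonds have made at the transition state of the substituted carbon at substituted nitrogen path, 33%, and that at the transition state of the substituted carbon at terminal nitrogen path, 34%, are about the same, and the transition state is early in both paths. What about the synchronicity of the two saddle points? The synchronicity at the transition state of the substituted carbon at terminal nitrogen path, 0.97, is larger than that at the transition state of the substituted carbon at substituted nitrogen path, 0.87.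

The products come next: the reaction energy in electronic energy between the separate, relaxed molecules of the two sides at ωB97M-V/def2-TZVP//B3LYP-D3(BJ)/def2-SVP in the gas phase on the substituted carbon at terminal nitrogen path, -33.9 kcal/mol, is lower than that on the substituted carbon at substituted nitrogen path, -32.4 kcal/mol. To close the comparison of barriers, the barrier in electronic energy above the separated molecules at B3LYP-D3(BJ)/def2-SVP in the gas phase on the substituted carbon at substituted nitrogen path, 12.5 kcal/mol, is lower than that on the substituted carbon at terminal nitrogen path, 14.1 kcal/mol.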